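The first look falls on two structures: `CC(C)/[N:3]=[CH:8]/[N:6](C)[C:1](C)=O>>CC(C)[N:3]([C:1](C)=O)/[CH:8]=[N:6]/C`. The forecaster pictured an acetyl group crossing between two nitrogens. As drawn, from left to right, this step is a 1,3-shift of an acyl group between the two nitrogens of an amidine.

What do the two sides show? On the left, N6 carries a methyl group and the acetyl carbon C1, and a single bond joins it to C8, which has a double bond to N3. N3 bears the isopropyl group there. On the right, N3 carries the isopropyl group and C1, and the double bond from C8 runs to N6, which still has its methyl group. The carbonyl oxygen stays on C1 on both sides. So C1-N3 forms and C1-N6 breaks. In the same step N6-C8 rises to a double bond and C8-N3 drops to a single bond.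

What would the transition state look like? The forecaster pictured a ring made of C1, N6, C8 and N3. It reasoned that C1 would be bound in part to both nitrogens at once. The forecaster mistakenly thought that C1 would be roughly trigonal bipyramidal there, though a carbon bound only to the oxygen, a methyl group and both nitrogens would be closer to tetrahedral.

What would that arrangement cost? The forecaster thought that such a ring should carry an energy penalty. It reasoned that the lone pair of N3 would act as a genuine nucleophile and that the carbonyl carbon would be a good acceptor. The forecaster judged that the barrier would lie in the range of concerted acyl migrations. That range, it argued, would stand apart from thermal sigmatropic shifts lacking heteroatom assistance.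

How long would the two partial bonds be, and how would they share the work? The forecaster reasoned that the two nitrogens were chemically similar, so the two partial bonds should be nearly symmetric. Forming C1-N3 was expected to be the longer of the pair and breaking C1-N6 the shorter. Both should stand in the middle of their change, which would make the transition state central.

How high is the climb? Unless something else is named, an energy here is an electronic energy at ωB97M-V/def2-TZVP on geometries from B3LYP-D3(BJ)/def2-SVP in the gas phase, and a barrier is counted from the reactant at its lowest located minimum. Between the two ends of the step the calculation has a 2.9 kcal/mol reaction energy in electronic energy between the separate, relaxed molecules of the two sides at ωB97M-V/def2-TZVP//B3LYP-D3(BJ)/def2-SVP in the gas phase. The climb from the reactant comes to a barrier of 41.6 kcal/mol in electronic energy above the reactant at its lowest located minimum at ωB97M-V/def2-TZVP//B3LYP-D3(BJ)/def2-SVP in the gas phase. The blind forecast of 27.0 kcal/mol for the barrier in electronic energy above the reactant at its lowest located minimum at ωB97M-V/def2-TZVP//B3LYP-D3(BJ)/def2-SVP in the gas phase lies 14.6 kcal/mol under the calculated value.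

How long are the two bonds to the acetyl carbon? The bond that breaks begins with C1-N6 measuring 1.41 Å at the reactant end of the path. Then comes C1-N6 measuring 1.71 Å at the transition state. The forecast of 1.92 Å for C1-N6 is 0.21 Å longer than the calculated value. On the other nitrogen the optimised structure has C1-N3 measuring 1.78 Å. The forecast of 1.95 Å for C1-N3 is 0.17 Å longer than the calculated value. The new bond ends with C1-N3 measuring 1.41 Å at the product end of the path.

What has happened around C8 by the top of the climb? By bond order is meant the Wiberg bond order in the IAO basis, by charge the IAO charge, at B3LYP-D3(BJ)/def2-SVP. The amidine unit of the transition state has an N6-C8 bond order of 1.44 at the transition state and a C8-N3 bond order of 1.48.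

Where do the charges stand? For the nitrogen that lets go of the acetyl group, the calculation has N6 with a charge of -0.16 e at the reactant end of the path and N6 with a charge of -0.23 e at the transition state. The nitrogen that receives it has N3 with a charge of -0.33 e at the reactant end of the path and N3 with a charge of -0.26 e at the transition state. The acetyl carbon itself has C1 with a charge of 0.43 e at the reactant end of the path and C1 with a charge of 0.45 e at the transition state.

How far have the two bonds at C1 come? The transition state has a C1-N3 bond order of 0.54 and a C1-N6 bond order of 0.60. C1-N3 stands at 48% of its change in bond order, and C1-N6 stands at 46% of its change in bond order. On average the two forming and breaking bonds stand at 47% of their change in bond order. C1-N3 and C1-N6 are about equally far along at the transition state. The blind forecast that the transition state would be central holds: the transition state is central.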